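The question is how high the barrier is for `[N:7](CCC[CH2:2][Br:3])(CC1CC1)Cc1c(n(C)c2c1cc(F)cc2)-c1n(-c2ccccc2)c(nn1)SC(C)C>>C([N+:7]1(Cc2c3c(ccc(F)c3)n(C)c2-c2nnc(SC(C)C)n2-c2ccccc2)CCC[CH2:2]1)C1CC1.[Br-:3]`, and how long the two changing bonds are at its transition state.

The forecaster could see these structures, the two bonds marked as changing, the level and the medium; it could see no number of the calculation. In kind, the step is a ring closure in which an amine drives out bromide from its own chain. N7 carries a cyclopropylmethyl group, a methylene group on the indole ring and a chain of four carbons, and the last carbon of that chain, C2, bears Br3. The product holds a five-membered ring with a formal positive charge on its nitrogen, and bromide is the anion.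

The forecaster reasoned that the lone pair of N7 would attack C2 from the back side and expel bromide. It argued that two neutral centres would become a cation and an anion, and it expected this separation of charge to raise the barrier in the gas phase. Against that, it expected help from the primary carbon C2 and from bromide as a good leaving group. The forecaster also thought that the tether should remove any association penalty. It reasoned that the five-membered closure should cost something, since N7, C2 and Br3 could not line up perfectly. The forecaster concluded that these opposing points should balance into one estimate of the barrier. It reasoned that charge building up in the gas phase should stretch C2-Br3 strongly. It expected N7-C2 to be fairly short at the transition state but well above its final length.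

The neural network potential OrbMol v2 provided both geometries and energies. The scale is gas-phase electronic energy, from the path's first minimum.

The energy comes first. Closing the ring costs a barrier of 21.8 kcal/mol. The blind forecast of 25.0 kcal/mol for the barrier turned out 3.2 kcal/mol too high. The ring closure as a whole carries a -3.6 kcal/mol reaction energy from start to end of the path, where the products remain together as an ion pair. The path began from a single starting conformer.

Next comes the state of the two changing bonds. Wiberg bond orders were taken from GFN2-xTB. The saddle point shows N7-C2 with a bond order of 0.29 at the transition state and C2-Br3 with a bond order of 0.59.

Now the forming bond. The product has N7-C2 measuring 1.52 Å at the path's end, and the optimised saddle point has N7-C2 of length 2.10 Å at the transition state. The forecast of 2.08 Å for N7-C2 turned out 0.02 Å too short.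

The breaking bond remains. The reactant has C2-Br3 measuring 1.96 Å at the reactant end, and the saddle point has C2-Br3 at 2.46 Å at the saddle. The guess of 2.60 Å for C2-Br3 lay 0.14 Å too long. The potential imitates ωB97M-V with def2-TZVPD.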